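Which bonds have to be made and broken in `C[N+:7](=[CH2:4])[N-:9]C(=O)C(F)(F)F.CNC(=O)[CH:5]=[CH2:8]>>CNC(=O)[C@H:5]1[CH2:4][N:7](C)[N:9](C(=O)C(F)(F)F)[CH2:8]1`?

As drawn, from left to right, this step is a 1,3-dipolar cycloaddition of an azomethine imine to an alkene. Two bonds have to be made, C4-C5 and N9-C8, and no atom leaves either molecule. Start with the azomethine imine, `C[N+:7](=[CH2:4])[N-:9]C(=O)C(F)(F)F`. Its reacting part is a chain of three atoms, C4, N7 and N9. C4 is a methylene end, joined to N7 by a double bond. N7 carries the formal positive charge and a methyl group. N9, joined to N7 by a single bond, carries the formal negative charge and a trifluoroacetyl group. Now the alkene, `CNC(=O)[CH:5]=[CH2:8]`, whose double bond lies between C5 and C8. C8 is a methylene end. C5 carries one hydrogen and the methylcarbamoyl group, an amide whose nitrogen bears a methyl group. The labels fix the pairing: the methylene end C4 bonds to C5, the carbon with the amide group, and N9 bonds to the methylene end C8. As these two bonds form, C4-N7 drops to a single bond and C5-C8 drops to a single bond. New in `CNC(=O)[C@H:5]1[CH2:4][N:7](C)[N:9](C(=O)C(F)(F)F)[CH2:8]1` is a five-membered ring with N7 and N9 side by side, both now free of formal charge, and C5 is now a stereocentre.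

The two barriers told here count from the separated molecules; in this class two molecules meet at the saddle point; all at B3LYP-D3(BJ)/def2-SVP in the gas phase, the geometries and harmonic frequencies too. The energy that vibrations keep at absolute zero, the zero-point energy, differs between starting point and saddle point: that difference is added to the electronic barrier. This step's correction, +1.6 kcal/mol, is the barrier with zero-point energy, 3.8 kcal/mol, less the electronic barrier, 2.2 kcal/mol. The corrections of 339 counted steps of the class have a median of +1.6 kcal/mol; four fifths lie from +1.2 kcal/mol to +1.8 kcal/mol; the step told here lies inside that range. The class's lesson for a further step: electronic barrier plus 1.6 kcal/mol for the barrier with zero-point energy; a margin of 0.4 kcal/mol covered at least four in five counted steps. 2.2 kcal/mol plus 1.6 kcal/mol makes 3.8 kcal/mol; computed: 3.8 kcal/mol; the gap, 0.0 kcal/mol, lies inside the margin. The transition state computed for this step is the exo one.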